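Question: which bonds change in the reaction below, and how high is its barrier? Read off the structures of `C[C:3]1(C)[C:4](=O)[O:9][C@H:7]1c1ncco1>>C[C:3](C)=[CH:7]c1ncco1.O=[C:4]=[O:9]`, two methyl groups stand on C3, a carbonyl oxygen stands on C4, and a hydrogen and an oxazole ring stand on C7. As drawn, from left to right, this step is a loss of carbon dioxide from a beta-lactone ([2+2] cycloreversion to an alkene).

The reactant, `C[C:3]1(C)[C:4](=O)[O:9][C@H:7]1c1ncco1`, holds a ring of four atoms, joined in the sequence C3, C4, O9, C7, with C7 bonded back to C3. C4 is the carbonyl carbon of the lactone: it carries its outer oxygen by a double bond, and its single bond to O9 is the ester link of the ring. C3 is a quaternary carbon: beyond its two methyl groups, it is bonded to C4 and C7, and it bears no hydrogen. C7 is the one stereocentre as drawn. It is bonded to C3, O9, a hydrogen and the oxazole ring, which is attached through the ring carbon standing between its nitrogen and its oxygen. None of the oxazole atoms carries a label, and none of its bonds is among those that change.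

Two bonds of the four-atom ring break: C3-C4 and C7-O9. C3-C7 rises to a double bond, and O9-C4 rises to a double bond. The new double bond of `C[C:3](C)=[CH:7]c1ncco1` has the two methyl groups on C3 at one end, and the hydrogen and the oxazole ring on C7 at the other, with the stereocentre gone. In `O=[C:4]=[O:9]`, C4 bears two double bonds, one of them to O9 and the other to the former carbonyl oxygen.

In this class one molecule passes through the saddle point; level, geometries and harmonic frequencies: B3LYP-D3(BJ)/def2-SVP, gas phase; both barriers count from the reactant at its lowest located minimum. The energy that vibrations keep at absolute zero, the zero-point energy, differs between starting point and saddle point: that difference is added. This reaction's barrier: 33.4 kcal/mol in electronic energy, 30.9 kcal/mol with zero-point energy; the correction is -2.5 kcal/mol. Over 170 counted reactions of the class: a median of -2.4 kcal/mol, -2.8 kcal/mol to -2.0 kcal/mol for four in five. A margin of 0.4 kcal/mol around the electronic barrier less 2.4 kcal/mol took in at least four in five of these reactions: keep it for a further reaction. What the median correction gives here, 31.0 kcal/mol, misses the computed 30.9 kcal/mol by 0.1 kcal/mol: inside the margin. On the same geometries the more reliable ωB97M-V/def2-TZVP gives this step an electronic barrier of 42.7 kcal/mol.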